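I read the drawing before anything else: `CC(=O)c1ccc([C:7]([O:8][CH2:6][C:9]#[CH:1])=[CH2:5])cc1>>CC(=O)c1ccc([C:7](=[O:8])[CH2:5][CH:1]=[C:9]=[CH2:6])cc1`. C7 carries the aryl ring with its para acetyl group. C7 also holds the terminal methylene C5 by a double bond, and it holds the ether oxygen O8. O8 leads through the methylene C6 to the alkyne carbon C9. C1 is the alkyne end and bears one hydrogen. The new bond C5-C1 forms, and O8-C6 breaks. C7-O8 rises to a double bond. C5-C7 drops to a single bond. C6-C9 gains double-bond character, and the triple bond C9-C1 drops to a double bond. The reacting atoms form a ring of six at the transition state. As drawn, from left to right, this step is a propargyl Claisen-type [3,3]-sigmatropic rearrangement to an allene.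

What should the climb be? The forecaster reasoned that the para acetyl group would make C5 less rich in electrons. It reasoned that this would speed the step a little. The forecaster judged that the aryl group would activate only weakly. A climb typical of weakly activated cases was expected. What of the overall energy? The forecaster thought that trading a carbon-carbon double bond and a carbon-oxygen single bond for a carbon-oxygen double bond and a carbon-carbon single bond would pay strongly. The forecaster thought that forming the allene would give back part of that gain. It also reasoned that losing the conjugation of the aryl ring with the double bond would cost something. A clearly downhill step was expected.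

I need a number now. The level is ωB97M-V/def2-TZVP//B3LYP-D3(BJ)/def2-SVP in the gas phase and the energies are given in electronic energy, unless something else is named; a barrier is counted from the reactant at its lowest located minimum. I commit to the bare saddle point. The calculation gives a barrier of 29.6 kcal/mol in electronic energy above the reactant at its lowest located minimum at ωB97M-V/def2-TZVP//B3LYP-D3(BJ)/def2-SVP in the gas phase. Concerning the climb, the blind forecast of 28.0 kcal/mol for the barrier in electronic energy above the reactant at its lowest located minimum at ωB97M-V/def2-TZVP//B3LYP-D3(BJ)/def2-SVP in the gas phase came out 1.6 kcal/mol too low, which counts as a hit.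

Now I change the kind of energy, one move at a time. I write down a barrier of 28.4 kcal/mol in electronic energy with zero-point energy above the reactant at its lowest located minimum at ωB97M-V/def2-TZVP//B3LYP-D3(BJ)/def2-SVP in the gas phase.

The enthalpy of activation is the heat content of the saddle point minus that of the reactant, with zero-point and thermal energy included. I note a barrier of 28.0 kcal/mol in enthalpy above the reactant at its lowest located minimum at ωB97M-V/def2-TZVP//B3LYP-D3(BJ)/def2-SVP in the gas phase.

Then comes a barrier of 29.0 kcal/mol in free energy (harmonic, 1 atm) above the reactant at its lowest located minimum at ωB97M-V/def2-TZVP//B3LYP-D3(BJ)/def2-SVP in the gas phase. Changing the low modes and the standard state at once leaves me a barrier of 29.0 kcal/mol in free energy (low modes after Grimme, 1 M) above the reactant at its lowest located minimum at ωB97M-V/def2-TZVP//B3LYP-D3(BJ)/def2-SVP in the gas phase.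

Next I keep the geometries and change the method. With the saddle point and the minima on both sides kept as optimised at B3LYP-D3(BJ)/def2-SVP, the barrier in electronic energy above the reactant at its lowest located minimum in the gas phase comes to 24.3 kcal/mol at B3LYP-D3(BJ)/def2-SVP, 24.2 kcal/mol at PBE0-D3(BJ)/def2-SVP, 24.1 kcal/mol at PBE0-D3(BJ)/def2-TZVP, 28.8 kcal/mol at ωB97X-D/6-311+G(d,p) and 29.6 kcal/mol at ωB97M-V/def2-TZVP.

The medium is my last change. Going from the gas phase to the SMD (solvation model based on density) continuum model of acetonitrile at B3LYP-D3(BJ)/def2-SVP, in electronic energy, moves the barrier, counted from the reactant at its lowest located minimum, by 0.9 kcal/mol, which counts as about the same.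

Where does the step lead? The step has a reaction energy of -26.7 kcal/mol in electronic energy between the minima at the two ends of the path at ωB97M-V/def2-TZVP//B3LYP-D3(BJ)/def2-SVP in the gas phase. The blind forecast of -15.0 kcal/mol for the reaction energy in electronic energy between the separate, relaxed molecules of the two sides at ωB97M-V/def2-TZVP//B3LYP-D3(BJ)/def2-SVP in the gas phase came out 10.2 kcal/mol too high.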